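Let us start with what is on the board: `c1ccc(O[C:3]([S:7][CH2:6][CH:5]=[CH2:2])=[CH2:8])cc1`. C3 carries three things: the phenoxy oxygen, the sulfur S7 and the terminal methylene C8, to which it is doubly bonded. S7 is tied on its other side to the allyl methylene C6, then comes C5, and C5 is doubly bonded to the terminal carbon C2. Counting round, C8, C3, S7, C6, C5 and C2 are six atoms in a row, with the two ends unbonded.

The product we want to reach is `c1ccc(O[C:3](=[S:7])[CH2:8][CH2:2][CH:5]=[CH2:6])cc1`. Comparing the two drawings, C8-C2 forms and S7-C6 breaks. C3-S7 rises to a double bond and so does C6-C5. C8-C3 drops to a single bond, and C5-C2 likewise. The phenyl ring and its oxygen are drawn the same on both sides. At the transition state the reacting atoms form a ring of six atoms, in the chair shape.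

Before we look at any number, let us hear somebody who saw only these drawings. The forecaster expected a single pass over one transition state, with no intermediate on the way. The forecaster reasoned that the allyl-sulfur bond is long and weak and should stretch easily. It reasoned also that the phenoxy group should push electron density toward C8 and make it ready to attack C2. From these two effects the forecaster concluded that the breaking of S7-C6 would run ahead of the making of C8-C2. The forecaster thought the step would release energy, and it reasoned that with a weak breaking bond the transition state should therefore come early. For the height of the climb, the forecaster argued that the oxygen substituent and the weak sulfur bond should both make the rearrangement easier than in related compounds.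

Now we walk the path. Two conventions before we start: barriers are counted from the minimum at the reactant end of the path; unless something else is named they are given in electronic energy, in the gas phase, at B3LYP-D3(BJ)/def2-SVP. Also, bond orders are Wiberg bond orders in the IAO basis and charges are IAO charges.

We keep our eyes on the two ends of the chain and on the sulfur-allyl link. On the reactant side of the stretch, at 26% of the stretch of the path in which the bonds change the electronic energy at B3LYP-D3(BJ)/def2-SVP in the gas phase is 13.2 kcal/mol above the minimum at the reactant end of the path, with C8-C2 at 2.48 Å (bond order 0.14), S7-C6 at 2.09 Å (0.76).

What is the top of the climb? For the saddle point the calculation gives a 17.8 kcal/mol barrier in electronic energy above the minimum at the reactant end of the path at B3LYP-D3(BJ)/def2-SVP in the gas phase. Right beside it we write the single-point value on the same geometry, a 24.1 kcal/mol barrier in electronic energy above the minimum at the reactant end of the path at ωB97M-V/def2-TZVP//B3LYP-D3(BJ)/def2-SVP in the gas phase. On the height, then: the blind forecast of 25.0 kcal/mol for the barrier in electronic energy above the minimum at the reactant end of the path at B3LYP-D3(BJ)/def2-SVP in the gas phase lies 7.2 kcal/mol over the calculated value.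

Where does the top sit in the stretch? The blind forecast that the transition state would be early does not hold: judged by how far the bond changes have come, the transition state is central.

Next we ask about the sequence of the two sigma bonds, and here the forecast that S7-C6 would change before C8-C2 along the path has the numbers leaning for it: the bond orders on the reactant side put S7-C6 ahead, though not by enough on every measure for a firm call.

Then we look at the same two distances close to the product end, where at 96% of the stretch of the path in which the bonds change the electronic energy at B3LYP-D3(BJ)/def2-SVP in the gas phase is 4.5 kcal/mol below the minimum at the reactant end of the path, with C8-C2 at 1.59 Å (bond order 0.93), S7-C6 at 2.76 Å (0.06).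

As for the number of stages between those two ends, the blind forecast that the path would run in one stage holds: the path has a single stage.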